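Start with what sits where in `COC(=O)[CH:8]=[N+:2]=[N-:3].C1COC(C[C:7]#[CH:1])O1>>COC(=O)[C@H:8]1[N:2]=[N:3][CH:1]=[C:7]1CC1OCCO1`: C8 carries the ester group and a hydrogen and is bonded to N2, with N3 at the end of the diazo unit. C7 carries a methylene group that leads to a ring of five atoms with two oxygens, and C1, the terminal alkyne carbon, carries a hydrogen. The step drawn here, read from left to right, is a 1,3-dipolar cycloaddition of a diazo compound to an alkyne. Two bonds must form, C8-C7 and N3-C1, and they close a ring of five atoms. The ester on C8 and the side chain on C7 end up on neighbouring ring atoms.

What should this orientation cost? The forecaster reasoned that the carbon end of the diazo unit would pair most naturally with a terminal alkyne carbon. It expected the orientation as drawn to be the less comfortable one, and it expected a barrier noticeably above what a diazoacetate normally needs with a simple terminal alkyne. The forecaster judged that an s-trans ester would lose a little conjugation yet leave more room, which should place the barrier near the middle of the range.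

And the energy of the whole step? The forecaster reasoned that exchanging pi bonds for two new bonds and a ring should be strongly favourable. It expected the saturated carbon kept in the product to temper the gain. It also expected the neighbouring ester and side chain to temper it further.

Which number deserves the name of barrier? The convention has to come before any value. Energies are given in electronic energy at ωB97M-V/def2-TZVP//B3LYP-D3(BJ)/def2-SVP in the gas phase and a barrier is counted from the separated molecules, unless something else is named. The calculation arrives at a barrier that comes to 18.3 kcal/mol above the separated molecules, in electronic energy at ωB97M-V/def2-TZVP//B3LYP-D3(BJ)/def2-SVP in the gas phase. For the height of this saddle point, the blind forecast of 24.0 kcal/mol for the barrier in electronic energy above the separated molecules at ωB97M-V/def2-TZVP//B3LYP-D3(BJ)/def2-SVP in the gas phase was 5.7 kcal/mol too high.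

Is the bare electronic value enough? Adding the zero-point term yields a barrier that comes to 19.7 kcal/mol above the separated molecules, in electronic energy with zero-point energy at ωB97M-V/def2-TZVP//B3LYP-D3(BJ)/def2-SVP in the gas phase. Next comes a barrier that comes to 19.1 kcal/mol above the separated molecules, in enthalpy at ωB97M-V/def2-TZVP//B3LYP-D3(BJ)/def2-SVP in the gas phase. The free energy of activation is the difference in free energy between the saddle point and the starting molecules, the quantity that enters a rate. Its first version is a barrier that comes to 33.4 kcal/mol above the separated molecules, in free energy (harmonic, 1 atm) at ωB97M-V/def2-TZVP//B3LYP-D3(BJ)/def2-SVP in the gas phase. What do the low modes do? Their treatment brings a barrier that comes to 34.0 kcal/mol above the separated molecules, in free energy (low modes after Grimme, 1 atm) at ωB97M-V/def2-TZVP//B3LYP-D3(BJ)/def2-SVP in the gas phase. And the standard state? The change of standard state brings a barrier that comes to 31.5 kcal/mol above the separated molecules, in free energy (harmonic, 1 M) at ωB97M-V/def2-TZVP//B3LYP-D3(BJ)/def2-SVP in the gas phase. The low-mode treatment at that standard state brings a barrier that comes to 32.1 kcal/mol above the separated molecules, in free energy (low modes after Grimme, 1 M) at ωB97M-V/def2-TZVP//B3LYP-D3(BJ)/def2-SVP in the gas phase.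

Where does the step lead? The whole step comes with a reaction energy of -51.5 kcal/mol between the separate, relaxed molecules of the two sides, in electronic energy at ωB97M-V/def2-TZVP//B3LYP-D3(BJ)/def2-SVP in the gas phase. The blind forecast of -43.0 kcal/mol for the reaction energy in electronic energy between the separate, relaxed molecules of the two sides at ωB97M-V/def2-TZVP//B3LYP-D3(BJ)/def2-SVP in the gas phase was 8.5 kcal/mol too high. The path itself has a reaction energy of -41.8 kcal/mol between the minima at the two ends of the path, in electronic energy at ωB97M-V/def2-TZVP//B3LYP-D3(BJ)/def2-SVP in the gas phase. The same path also shows a reaction energy of -37.8 kcal/mol between the minima at the two ends of the path, in electronic energy at B3LYP-D3(BJ)/def2-SVP in the gas phase.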